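Question: for the ring closure of `[CH2:7]=[CH:4]/[CH:5]=[CH:6]\[CH:2]=[CH:1]\N(C)C` to `CN(C)[C@H]1C=CC=CC1`, how high is the barrier, how long is the forming bond at the saddle point, and where on the path does that saddle point lie?

The forecaster thought at once of a thermal electrocyclic ring closure of a triene. The drawn structures give the frame for that thought. The chain runs from C1, which carries the dimethylamino group, to the methylene carbon C7. The bond C7-C1 forms, so a six-membered ring closes. In the drawing, C7-C4 drops to a single bond, C5-C6 drops to a single bond and C2-C1 drops to a single bond. C4-C5 rises to a double bond, and C6-C2 rises to a double bond. The product is a cyclohexadiene with a saturated C1 that still bears the nitrogen.

For the barrier, the forecaster reasoned from the closure of the bare triene as a reference. It reasoned that the dimethylamino group on C1 would feed electron density into the chain and that this would bring the barrier below the reference. The forecaster argued that the extra conjugation should stabilise the delocalised cyclic saddle point. To the forecaster, the methylene end C7 would add nothing that could tune the closure. The forecaster judged that the nitrogen would give up its conjugation with the chain once C1 is saturated, and that this cost would keep the discount limited. The expected barrier was the reference value less that limited discount.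

For the geometry, the forecaster pictured the boat-like and fairly symmetric saddle point that it thought usual for closures of this kind. It reasoned that the amino group might stretch the forming bond somewhat, and it guessed a length for C7-C1 on that footing. A saddle point of this look would, in the forecaster's view, stand central between reactant and product.

Now the answer from the calculation, beginning with the geometry. The optimised saddle point has C7-C1 at 2.31 Å at the transition state, to be set beside C7-C1 at 1.55 Å at the product end of the path. On this distance, the blind forecast of 2.25 Å for C7-C1 at the transition state was 0.06 Å too short, which counts as a hit.

The energies need a convention before any of them is quoted: barriers are counted from the minimum at the reactant end of the path; unless something else is named they are given in electronic energy, in the gas phase, at ωB97M-V/def2-TZVP//B3LYP-D3(BJ)/def2-SVP. The closure then comes out with a barrier of 20.4 kcal/mol in electronic energy above the minimum at the reactant end of the path at ωB97M-V/def2-TZVP//B3LYP-D3(BJ)/def2-SVP in the gas phase. The blind forecast of 26.0 kcal/mol for the barrier in electronic energy above the minimum at the reactant end of the path at ωB97M-V/def2-TZVP//B3LYP-D3(BJ)/def2-SVP in the gas phase was 5.6 kcal/mol too high. Across the whole step the calculation finds a -19.6 kcal/mol reaction energy in electronic energy between the minima at the two ends of the path at ωB97M-V/def2-TZVP//B3LYP-D3(BJ)/def2-SVP in the gas phase.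

The remaining part of the question is how the bonds stand at the top of the climb. A word on terms: by bond order is meant the Wiberg bond order in the IAO basis, by charge the IAO charge, at B3LYP-D3(BJ)/def2-SVP. The new bond shows a C7-C1 bond order of 0.36 at the transition state, and C7-C1 has covered 35% of the way to its product bond order. Among the bonds drawn as double in the triene, the saddle point has a C7-C4 bond order of 1.46, a C5-C6 bond order of 1.38 and a C2-C1 bond order of 1.30. The two bonds drawn as double in the ring stand at a C4-C5 bond order of 1.45 and a C6-C2 bond order of 1.50. As for the course of these changes, along the path the bonds change in one stage. The two termini carry -0.32 e on C7 at the reactant end of the path and -0.33 e on C7 at the transition state. For the amino-bearing carbon the values are -0.02 e on C1 at the reactant end of the path and -0.01 e on C1 at the transition state. That leaves the place of the saddle point on the path: the blind forecast that the transition state would be central does not hold: the saddle point is early.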